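On seeing `C[N+:5](C)([CH2:2][CH3:3])[CH-:1][c:4]1cccc(C#N)c1>>[CH2:3]=[CH2:2].C[N:5](C)[CH2:1][c:4]1cccc(C#N)c1`, the forecaster thought of an ylide acting as its own base. As drawn, from left to right, this step is an alpha',beta elimination of a free ammonium ylide over five centres, the ylide carbon taking the beta hydrogen, giving an alkene and a tertiary amine. The drawing can be read atom by atom. C1 carries one hydrogen and the negative formal charge, and it is bound to N5 and to C4 of a benzene ring. That ring has a cyano group at the meta position. N5 carries the positive formal charge and holds two methyl groups, C1 and the ethyl group made of C2 and C3. H3 sits on C3, the end of the ethyl group away from the nitrogen. On the product side stand the alkene `[CH2:3]=[CH2:2]` and the tertiary amine `C[N:5](C)[CH2:1][c:4]1cccc(C#N)c1`, and both formal charges are gone. The two methyl groups stay on N5 in the drawing, and C1 has become a methylene carbon that holds the former H3. Three bonds are marked as changing: H3-C1 forms, H3-C3 breaks and C2-N5 breaks. C3-C2 rises to a double bond.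

The forecaster pictured C1 reaching over to H3 while C2-N5 stretched and broke. The forecaster reasoned that the cyanophenyl ring would spread the negative charge of C1 and make the ylide a weaker base than an alkyl ylide. It reasoned that such a base would raise the barrier somewhat. The forecaster judged H3-C3 to be an ordinary alkyl position, and it expected the proton transfer to be the demanding part. The forecaster argued that the cationic nitrogen would make C2 a good leaving position once the neighbouring proton was pulled away. The forecaster expected a large driving force toward neutral products, and it reasoned that this force would pull the transition state earlier along the bond-breaking coordinate. It thought that the proton transfer would escape that pull, since it would have to progress before C2-N5 could let go. The forecaster concluded with one figure for the barrier and one length each for C2-N5 and H3-C1. It judged that the transition state would be central.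

The question now passes to the calculation. As a convention for the energies, unless something else is named, an energy here is a free energy (low modes after Grimme, 1 atm) at ωB97M-V/def2-TZVP on geometries from B3LYP-D3(BJ)/def2-SVP in the gas phase, and a barrier is counted from the reactant at its lowest located minimum. How high is the step? The calculation gives a barrier in free energy (low modes after Grimme, 1 atm) above the reactant at its lowest located minimum at ωB97M-V/def2-TZVP//B3LYP-D3(BJ)/def2-SVP in the gas phase that comes to 17.5 kcal/mol. The blind forecast of 25.0 kcal/mol for the barrier in free energy (low modes after Grimme, 1 atm) above the reactant at its lowest located minimum at ωB97M-V/def2-TZVP//B3LYP-D3(BJ)/def2-SVP in the gas phase lies 7.5 kcal/mol over the calculated value. Across the whole step stands a reaction energy in free energy (low modes after Grimme, 1 atm) between the separate, relaxed molecules of the two sides at ωB97M-V/def2-TZVP//B3LYP-D3(BJ)/def2-SVP in the gas phase that comes to -40.3 kcal/mol.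

How far have the bonds moved at the saddle point? For this question, by bond order is meant the Wiberg bond order in the IAO basis, by charge the IAO charge, at B3LYP-D3(BJ)/def2-SVP. The three bonds drawn as changing show a bond order of 0.26 for H3-C1 at the transition state, a bond order of 0.66 for H3-C3 and a bond order of 0.31 for C2-N5. Two neighbouring bonds also appear, with a bond order of 1.31 for C3-C2 and a bond order of 1.15 for C1-C4. The charges can be read atom by atom as well. The carbon that receives the hydrogen appears as C1 with a charge of -0.39 e at the reactant end of the path and C1 with a charge of -0.19 e at the transition state. The nitrogen appears as N5 with a charge of 0.09 e at the reactant end of the path and N5 with a charge of -0.06 e at the transition state. The migrating atom appears as H3 with a charge of 0.16 e at the reactant end of the path and H3 with a charge of 0.13 e at the transition state.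

Progress along each bond comes next. H3-C1 has covered 28% of the way to its product bond order, and H3-C3 has covered 31% of the way to its product bond order. C2-N5 has covered 65% of the way to its product bond order. The forecaster's guess that the proton transfer would run ahead of the breaking of C2-N5 does not hold. On average the three forming and breaking bonds stand at 41% of their change in bond order. The blind forecast that the transition state would be central holds: the saddle point is central. Along the path the bonds change in one stage. Along the path H3-C1 lags behind C2-N5, and along the path H3-C3 lags behind C2-N5. Along the path H3-C3 and H3-C1 change together.

What remains is the geometry of the changing bonds. The atoms H3, C3, C2 and N5 define an angle H3-C3-C2-N5 of -4° at the transition state. The bond from the nitrogen to C2 runs from a C2-N5 distance of 1.54 Å at the reactant end of the path to a C2-N5 distance of 2.25 Å at the transition state. The forecast of 2.05 Å for C2-N5 is 0.20 Å shorter than the calculated value. The bond that H3 leaves runs from an H3-C3 distance of 1.10 Å at the reactant end of the path to an H3-C3 distance of 1.23 Å at the transition state. The bond that H3 makes has an H3-C1 distance of 1.10 Å at the product end of the path, set against an H3-C1 distance of 1.65 Å at the transition state. The forecast of 1.40 Å for H3-C1 is 0.25 Å shorter than the calculated value.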